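Look at this reaction with me: `CO[C:6]1=[C:4](C2CCC2)[CH2:5][C:8](=O)[O:9][CH2:2]1>>CO[C:6]([C:4](C1CCC1)=[CH2:5])=[CH2:2].O=[C:8]=[O:9]`. What sits on the reacting atoms? C6 carries the methoxy group, and its neighbour C4 carries the cyclobutyl group. These two carbons share the double bond of the ring as drawn. C5 is a methylene group between C4 and the carbonyl carbon C8. C2 is a methylene group between C6 and the ring oxygen O9. What you have is a six-membered ring with an ester group built into it: C8 bears the carbonyl oxygen outside the ring, and O9 links C8 to C2.

Now, how do you get from this ring to the two products? Start with the connections that have to go. Two bonds break: C5-C8 breaks and C2-O9 breaks. Does any new connection appear between atoms that were apart? None does; everything else is a change of bond order. Cut those two bonds and C8 departs with both of its oxygens as carbon dioxide, `O=[C:8]=[O:9]`, where O9-C8 rises to a double bond.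

What remains of the ring? A chain of four carbons, C5, C4, C6 and C2. Read along it: C5-C4 rises to a double bond, C6-C2 rises to a double bond, and C4-C6 drops to a single bond. That gives you the diene `[CH2:2]=[C:6](OC)[C:4](=[CH2:5])C1CCC1`, with a methylene end at C5 and another at C2. The methoxy group stays on C6 and the cyclobutyl group stays on C4, and the four-membered ring of that group keeps all its bonds.

How high is the pass between the ring and these two products? Energies are electronic, at B3LYP-D3(BJ)/def2-SVP; the barrier is counted from the minimum at the reactant end of the path; each number in a solvent rests on single points at the gas-phase geometries and is set against the gas phase; 0.5 kcal/mol or less counts as about the same. In the calculation, the loss of carbon dioxide from this ring carries a barrier of 36.7 kcal/mol in the gas phase. Acetonitrile lowers the barrier by 3.6 kcal/mol in the conductor-like model and lowers it by 2.9 kcal/mol in SMD. Toluene lowers the barrier by 1.8 kcal/mol in the conductor-like model and lowers it by 1.1 kcal/mol in SMD. Acetonitrile leaves the barrier 1.8 kcal/mol below where toluene leaves it, both in the conductor-like model. The charges are IAO charges. The labelled atoms are C2, C4, C5, C6, C8 and O9, the atoms of the ring as drawn, and at them C5-C8 breaks, C2-O9 breaks, C5-C4 rises to a double bond, C6-C2 rises to a double bond, O9-C8 rises to a double bond and C4-C6 drops to a single bond. At the transition state the labelled atoms bear 0.30 e more charge, signs aside, than at the reactant end of the path. In every 100 steps computed alike whose labelled atoms bear over 0.10 e more charge, signs aside, at the transition state, acetonitrile in the conductor-like model lowers the barrier in 64, raises it in 16 and leaves it about the same in 20: this step belongs to the 64 with the lower barrier; in SMD acetonitrile lowers this step's barrier.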